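How far along its path does the saddle point of this step lie, and where does that place the step among the others of its class?

At the reactant end of the path, before any bond has started to change, there are two separate molecules, a ketene and an aldehyde. The reaction as drawn is `O=[C:4]=[CH:1]F.FC(F)C[CH:8]=[O:5]>>O=[C:4]1[C@@H:1](F)[C@@H:8](CC(F)F)[O:5]1`. The step drawn here, read from left to right, is a [2+2] cycloaddition of a ketene with a carbonyl compound to a beta-lactone.

In the ketene, the central carbon C4 is doubly bonded on one side to the terminal oxygen and on the other side to C1. C1 bears one hydrogen and one fluorine, which places a fluorine directly on a reacting atom. In the aldehyde, the carbonyl carbon C8 is doubly bonded to O5 and bears one hydrogen and a chain of two carbons. The chain begins with a methylene group joined to C8 and ends in a carbon bearing two fluorines and one hydrogen. These two fluorines stand on no reacting atom: the methylene carbon lies next to C8, and the difluoromethyl carbon lies one bond beyond it. O5 bears no group other than C8.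

Two bonds form in this step. C1-C8 is a new bond, joining the fluorine-bearing carbon of the ketene to the carbonyl carbon of the aldehyde. C4-O5 is the other new bond, joining the central carbon of the ketene to the aldehyde oxygen. No bond breaks outright. C1-C4 drops to a single bond, and C8-O5 drops to a single bond. As drawn, the terminal oxygen of the ketene stays doubly bonded to its carbon and becomes the carbonyl oxygen of the product.

The product contains a four-membered ring. Going round it, one meets C4, C1, C8 and O5, and then C4 again. C4 bears the carbonyl oxygen outside the ring, C1 keeps its fluorine and its hydrogen, and C8 keeps its hydrogen and the two-carbon chain. C1 and C8 are stereocentres in the product, each with the configuration as drawn. From the saddle point, the path runs to the two molecules at one end and to this product at the other.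

Energies are electronic, at B3LYP-D3(BJ)/def2-SVP in the gas phase, counted from the complex of the two partners; how far a bond has come means the share made of its change in Wiberg bond order between the path's two ends. The step has a barrier of 14.7 kcal/mol and a reaction energy of -38.8 kcal/mol. At the saddle point C1-C8 measures 2.34 Å (bond order 0.24) and C4-O5 measures 1.88 Å (bond order 0.35). There the two forming bonds have come 29% of their way on the mean; in its class, 342 steps computed alike, the median is 34% and eight of ten lie between 29% and 41%: this step lies at the lower edge of that span. These steps split at their median reaction energy, -30.7 kcal/mol: the more downhill half has its saddle points at a median of 32%, the other half at 36%: in this class the two halves do not part clearly; this step is of the more downhill half. Three classes computed alike, in the order of their median reaction energies, each with that median and with the median of how far the bonds have come at its saddle points: 57 steps of the kind a 1,3-dipolar cycloaddition of an azomethine imine to an alkyne: -58.7 kcal/mol, 24%; this step's own class, 342 steps: -30.7 kcal/mol, 34%; 44 steps of the kind a loss of carbon dioxide from a 1,3,4-oxathiazol-2-one to a nitrile sulfide: +8.6 kcal/mol, 62%.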